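Start with what the drawings themselves allow. The cyclopropyl member is `C[C:2](C)=[N+:1](C1CC1)[BH3-:4]>>C[CH:2](C)[N:1](C1CC1)[BH2:4]`, and the 3-fluorophenyl member is `C[C:2](C)=[N+:1](c1cccc(F)c1)[BH3-:4]>>C[CH:2](C)[N:1](c1cccc(F)c1)[BH2:4]`. In both, N1 holds C2, which carries two methyl groups, and B4, which carries the hydrogens, H4 among them. In both, H4 moves from B4 to C2: H4-C2 forms, B4-H4 breaks, and C2-N1 drops to a single bond. The one difference is the group on N1, cyclopropyl in one member and 3-fluorophenyl in the other. That group stands on neither atom that exchanges H4; it stands on the atom bonded to both of them, next to each.

What has to be known? Does a change at N1 reach the transfer of H4 at all? If it does, does it show in the barrier, in the bonds at the transition state, or in the end of the step? The drawings cannot answer any of this, and a claim needs its terms fixed. Read every energy as electronic energy at ωB97M-V/def2-TZVP on geometries from B3LYP-D3(BJ)/def2-SVP in the gas phase unless the sentence names something else, and every barrier as measured from the reactant at its lowest located minimum.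

The barrier comes first, and here the calculation answers directly: going from the cyclopropyl member to the 3-fluorophenyl member raises the barrier in electronic energy above the reactant at its lowest located minimum at ωB97M-V/def2-TZVP//B3LYP-D3(BJ)/def2-SVP in the gas phase by 1.5 kcal/mol, from 23.8 kcal/mol to 25.3 kcal/mol.

Does that gap have a counterpart in the structures at the saddle point? Here the terms need fixing again: the charges are IAO charges and the bond orders are of Wiberg's kind, in the IAO basis, at B3LYP-D3(BJ)/def2-SVP. A careful reader asks where on the path each saddle point stands, and the transition state is early in both members.

Now the bonds, one at a time. How far has H4-C2 come in each member, given that C2 is bonded to the atom that bears the group? Then B4-H4, on the other neighbour of N1: how far has it gone? What charges sit on B4, H4 and C2, and how evenly do the two bonds change? Set side by side, the two members are about the same in the mean share of their change in bond order that the two forming and breaking bonds have made, the charge on B4, the charge on H4, the charge on C2 and the synchronicity, all at the transition state.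

Where does each step end? The products are `[BH2:4][N:1]([CH:2](C)C)C1CC1` and `[BH2:4][N:1](c1cccc(F)c1)[CH:2](C)C`, with the former H4 now on C2. For these two ends of the path, the reaction energy in electronic energy between the reactant and the product, each at its lowest located minimum at ωB97M-V/def2-TZVP//B3LYP-D3(BJ)/def2-SVP in the gas phase for the cyclopropyl member, -24.0 kcal/mol, and that for the 3-fluorophenyl member, -24.5 kcal/mol, are about the same.

One check remains, on the method that supplied the geometries: the barrier in electronic energy above the reactant at its lowest located minimum at B3LYP-D3(BJ)/def2-SVP in the gas phase for the cyclopropyl member, 25.4 kcal/mol, and that for the 3-fluorophenyl member, 25.3 kcal/mol, are about the same.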